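The forecaster had the two drawn structures, the list of bonds that change, the method and the medium. It had no energy, no geometry and no bond order from the calculation. What follows is its reasoning, then the result, then the verdict on each guess.

The starting material is `Cl[CH:5]1[CH:3]=[CH:4][CH:7]=[CH:8]1`, a five-membered carbon ring with two double bonds and one saturated carbon, C5. That carbon carries both the chlorine and the hydrogen H5. The product is `Cl[C:5]1=[CH:3][CH:4]=[CH:7][CH2:8]1`, in which chlorine stands on a doubly bonded carbon and the saturated position has moved to the neighbouring ring atom C8. Written with labels, the change is `Cl[C@@H:5]1[CH:3]=[CH:4][CH:7]=[CH:8]1>>Cl[C:5]1=[CH:3][CH:4]=[CH:7][CH2:8]1`. H5-C5 breaks and H5-C8 forms. The two double bonds have to move round the ring to make room. C5-C3 rises to a double bond, and so does C4-C7. C3-C4 drops to a single bond, and so does C7-C8. Chlorine stays on C5 throughout.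

The forecaster pictured a hydrogen shift in which H5 would bridge C5 and C8 while the double bonds move. It reasoned that chlorine would be somewhat better placed on a doubly bonded carbon, so that the product should lie somewhat below the reactant. The forecaster thought that this bias would push the transition state only slightly toward the reactant side, and it expected a geometry close to symmetric. Its guess for the position was therefore central. The forecaster expected the breaking bond to C5 to be marginally shorter than the forming bond to C8. It estimated both lengths from the distance that it expected between the two ring carbons under a bridging hydrogen. For the barrier the forecaster reasoned from the usual value it assumed for the parent ring without chlorine. It thought that chlorine would weaken the bond from C5 to hydrogen a little, so that the barrier should come out a little under that of the parent.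

Now the calculation. On the course of the reaction, the path runs in one stage. The hydrogen starts with H5-C5 measuring 1.10 Å at the reactant end of the path and ends with H5-C8 measuring 1.11 Å at the product end of the path. At the saddle point the calculation gives 1.34 Å for H5-C8 and 1.31 Å for H5-C5 at the transition state, and the structure has a single imaginary frequency of 1264i cm-1.

How far has each bond gone there? A word on definitions is needed: the charges are IAO charges and the bond orders are of Wiberg's kind, in the IAO basis, at B3LYP-D3(BJ)/def2-SVP. The calculation gives a bond order of 0.45 for H5-C5 at the transition state and a bond order of 0.42 for H5-C8. As a share of the whole change, the two forming and breaking bonds have made 48% of their change in bond order on average. The ring bonds can be read the same way: the calculation finds a bond order of 1.33 for C5-C3 and a bond order of 1.44 for C4-C7. For the other two ring bonds it finds a bond order of 1.46 for C3-C4 and a bond order of 1.38 for C7-C8. For the six changing bonds as a set the calculation gives a synchronicity of 0.94 at the transition state. The migrating atom itself goes from H5 with a charge of 0.17 e at the reactant end of the path to H5 with a charge of 0.26 e at the transition state.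

That leaves the energies, and the convention comes before them: unless something else is named, an energy here is an electronic energy at ωB97M-V/def2-TZVP on geometries from B3LYP-D3(BJ)/def2-SVP in the gas phase, and a barrier is counted from the minimum at the reactant end of the path. For the climb to the saddle point the calculation gives a barrier of 27.5 kcal/mol in electronic energy above the minimum at the reactant end of the path at ωB97M-V/def2-TZVP//B3LYP-D3(BJ)/def2-SVP in the gas phase. For the step as a whole it gives a reaction energy of -3.7 kcal/mol in electronic energy between the minima at the two ends of the path at ωB97M-V/def2-TZVP//B3LYP-D3(BJ)/def2-SVP in the gas phase.

The guesses can now be taken one by one. On where the saddle point lies along the path, the blind forecast that the transition state would be central holds: the transition state is central. On the breaking bond, the blind forecast of 1.38 Å for H5-C5 at the transition state came out 0.07 Å too long, which counts as a hit. On the forming bond, the forecast of 1.42 Å for H5-C8 came out 0.08 Å too long, which counts as a hit. On the energy, the blind forecast of 23.0 kcal/mol for the barrier in electronic energy above the minimum at the reactant end of the path at ωB97M-V/def2-TZVP//B3LYP-D3(BJ)/def2-SVP in the gas phase came out 4.5 kcal/mol too low.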